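`C[C:3]1=[C:5](c2ccc(Br)cc2)[CH2:1][S:8](=O)(=O)[CH2:7]1`

Bonds to break: C1-S8 and C7-S8, both at the sulfur, and no pair of atoms that starts unbonded ends up bonded: `C[C:3]1=[C:5](c2ccc(Br)cc2)[CH2:1][S:8](=O)(=O)[CH2:7]1>>C[C:3]([C:5](c1ccc(Br)cc1)=[CH2:1])=[CH2:7].O=[S:8]=O`.

Careful with the numbering, which does not run in sequence. Going round the five-membered ring on the left, the atoms read C1, C5, C3, C7, S8, and then back to C1. C1 and C7 are the two methylene carbons, each joined to S8. C3 and C5 are the two alkene carbons, joined to each other by the ring's carbon-carbon double bond. C3 bears a methyl group and C5 bears the para-bromophenyl group. S8 carries two oxygens, and both stay on it all the way through.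

Now the right side. S8 leaves with its two oxygens as sulfur dioxide. What stays behind is an open chain of four carbons, running C7, C3, C5, C1, with a methylene carbon at each end and the two substituents on the inner carbons. Each of C1 and C7 keeps its two hydrogens, and the methyl and para-bromophenyl groups stay where they were.

The rest is bookkeeping in the carbon chain. C1-C5 rises to a double bond. C3-C7 rises to a double bond. C5-C3 drops to a single bond. So one double bond in the ring turns into two in the chain, on either side of the old one, and one molecule turns into two.

What remains to ask is how high the pass between the ring and the pair of products stands.

Each number in a solvent rests on single points at the gas-phase geometries, in electronic energy at B3LYP-D3(BJ)/def2-SVP, and is set against the gas phase; the barrier is counted from the minimum at the reactant end of the path; up to 0.5 kcal/mol counts as about the same. This extrusion of sulfur dioxide from the ring has, in the calculation, a barrier of 20.4 kcal/mol in the gas phase. With the conductor-like model, acetonitrile raises the barrier by 2.2 kcal/mol; toluene raises it by 1.3 kcal/mol. With SMD, acetonitrile raises the barrier by 2.5 kcal/mol; toluene raises it by 1.6 kcal/mol. For each solvent the two continuum models, the conductor-like one and SMD, give barriers within 0.5 kcal/mol of each other. By charge is meant the IAO charge. The labelled atoms are the ring carbons C1, C3, C5 and C7 and the sulfur S8: C1-S8 and C7-S8 break, C1-C5 rises to a double bond, C3-C7 rises to a double bond and C5-C3 drops to a single bond. Signs aside, the labelled atoms bear 0.65 e less charge at the transition state than at the reactant end of the path. In every 100 steps computed alike whose labelled atoms bear over 0.10 e less charge, signs aside, at the transition state, acetonitrile in the conductor-like model lowers the barrier in 31, raises it in 33 and leaves it about the same in 36: this step belongs to the 33 with the higher barrier; in SMD acetonitrile raises this step's barrier. On the same geometries the more reliable ωB97M-V/def2-TZVP gives this step a gas-phase barrier of 35.0 kcal/mol.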